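`C[N:2]([NH:5]O)[CH:8](C)[CH3:9]`

Let us put the bonds on the board. C9-H5 forms. C8-C9 breaks, and N5-H5 breaks. That is the whole list of made and broken bonds, and everything happens in one step: `C[N:2]([NH:5]O)[CH:8](C)[CH3:9]>>C/[N+:2](=[N:5]/O)[CH-:8]C.[CH4:9]`.

We start from `C[CH:8]([CH3:9])[N:2](C)[NH:5]O`. N2 carries a methyl group, the nitrogen N5 and the carbon C8. N5 bears a hydroxyl group and the hydrogen H5. C8 holds two methyl groups, and one of them is C9. What has to happen is that the methyl carbon C9 leaves C8 and picks up H5 from N5. The leaving fragment is methane, `C`. What stays is `C[CH-:8]/[N+:2](C)=[N:5]\O`, drawn with a positive formal charge on N2, a double bond from N2 to N5, and a negative formal charge on C8.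

We found the saddle point and the minima on both sides of it at B3LYP-D3(BJ)/def2-SVP, and we then put two further levels on those same geometries as single points. So here are our questions. How high is the barrier for this methyl loss? What does leaving out the dispersion term do to it? What does going to the other functional with the other basis set do to it?

Before any energy goes on the board we fix the convention: what follows is electronic energy at B3LYP-D3(BJ)/def2-SVP in the gas phase wherever nothing else is named, with each barrier counted from the minimum at the reactant end of the path.

We take the shifts before the barriers themselves, beginning with the level whose name stands closest to the geometry's own. Set against B3LYP-D3(BJ)/def2-SVP, B3LYP/def2-SVP//B3LYP-D3(BJ)/def2-SVP moves the barrier, counted from the minimum at the reactant end of the path, by 0.3 kcal/mol, which counts as about the same, both in electronic energy in the gas phase. Next we turn to the remaining level. Set against B3LYP-D3(BJ)/def2-SVP, M06-2X/def2-TZVP//B3LYP-D3(BJ)/def2-SVP raises the barrier, counted from the minimum at the reactant end of the path, by 5.2 kcal/mol, both in electronic energy in the gas phase.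

Now we write the barriers in the same order. For the geometry's own level the calculation gives a barrier in electronic energy above the minimum at the reactant end of the path at B3LYP-D3(BJ)/def2-SVP in the gas phase that comes to 68.8 kcal/mol. Beside it we write a barrier in electronic energy above the minimum at the reactant end of the path at B3LYP/def2-SVP//B3LYP-D3(BJ)/def2-SVP in the gas phase that comes to 69.1 kcal/mol. The third entry is a barrier in electronic energy above the minimum at the reactant end of the path at M06-2X/def2-TZVP//B3LYP-D3(BJ)/def2-SVP in the gas phase that comes to 74.1 kcal/mol.

That leaves the reaction energies, between the same end minima. How does methane plus the charged fragment stand against the starting hydroxylamine? Our starting level has a reaction energy in electronic energy between the minima at the two ends of the path at B3LYP-D3(BJ)/def2-SVP in the gas phase that comes to 22.7 kcal/mol. The single point next to it comes out as a reaction energy in electronic energy between the minima at the two ends of the path at B3LYP/def2-SVP//B3LYP-D3(BJ)/def2-SVP in the gas phase that comes to 21.0 kcal/mol. For the remaining level we obtain a reaction energy in electronic energy between the minima at the two ends of the path at M06-2X/def2-TZVP//B3LYP-D3(BJ)/def2-SVP in the gas phase that comes to 27.1 kcal/mol.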